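`N#C[C:3]([CH:2]=[CH2:1])=[CH2:9].O=C[CH:7]=[CH2:4]`

Notes to self on this cycloaddition. Two bonds have to be made: C1-C7 forms and C9-C4 forms. None is marked as breaking; the other four bonds only change their order. C1-C2 drops to a single bond, C3-C9 drops to a single bond, C7-C4 drops to a single bond, and C2-C3 rises to a double bond.

The molecules: the diene is `C=CC(=C)C#N`, with labels `N#C[C:3]([CH:2]=[CH2:1])=[CH2:9]`. C1 and C9 are its two methylene ends, and C3 carries the cyano group. The other reactant is `C=CC=O`, with labels `O=C[CH:7]=[CH2:4]`. Here C7 carries the aldehyde group and C4 is the methylene end. In the product `N#C[C:3]1=[CH:2][CH2:1][C@H:7](C=O)[CH2:4][CH2:9]1` the aldehyde-bearing C7 is joined to C1, and C4 to C9, so a six-membered carbocycle closes, with the double bond between C2 and C3.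

At the saddle point the reacting atoms form a ring of six atoms; the shape is endo, with the diene s-cis. All geometries, the saddle point and the minima on both sides, were optimised at B3LYP-D3(BJ)/def2-SVP in the gas phase. Every other level below is a single point on those structures.

Questions to keep open while reading on. How high is the barrier at the level of the geometries? What do the two other levels make of the same step? How far does the reaction energy differ among them?

Convention for these notes: unless something else is named, an energy here is an electronic energy at B3LYP-D3(BJ)/def2-SVP in the gas phase, and a barrier is counted from the separated molecules.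

At the geometries' own level the calculation finds an 8.8 kcal/mol barrier in electronic energy above the separated molecules at B3LYP-D3(BJ)/def2-SVP in the gas phase. The energy change of the whole step comes out as a -47.2 kcal/mol reaction energy in electronic energy between the separate, relaxed molecules of the two sides at B3LYP-D3(BJ)/def2-SVP in the gas phase.

Next level. The single points yield a 12.4 kcal/mol barrier in electronic energy above the separated molecules at M06-2X/def2-SVP//B3LYP-D3(BJ)/def2-SVP in the gas phase. As for the shift, going from B3LYP-D3(BJ)/def2-SVP to M06-2X/def2-SVP//B3LYP-D3(BJ)/def2-SVP, in electronic energy in the gas phase, raises the barrier, counted from the separated molecules, by 3.5 kcal/mol. For the two sides of the reaction I get a -52.0 kcal/mol reaction energy in electronic energy between the separate, relaxed molecules of the two sides at M06-2X/def2-SVP//B3LYP-D3(BJ)/def2-SVP in the gas phase.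

Third level. The step now has a 13.1 kcal/mol barrier in electronic energy above the separated molecules at ωB97X-D/def2-SVP//B3LYP-D3(BJ)/def2-SVP in the gas phase. Beside it stands a -55.0 kcal/mol reaction energy in electronic energy between the separate, relaxed molecules of the two sides at ωB97X-D/def2-SVP//B3LYP-D3(BJ)/def2-SVP in the gas phase. Against the starting level, going from B3LYP-D3(BJ)/def2-SVP to ωB97X-D/def2-SVP//B3LYP-D3(BJ)/def2-SVP, in electronic energy in the gas phase, raises the barrier, counted from the separated molecules, by 4.3 kcal/mol.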